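`Clc1ccc([C:9]#[N+:2][S-:5])cc1.Br[C:8]#[CH:3]>>Clc1ccc(-[c:9]2[n:2][s:5][c:8](Br)[cH:3]2)cc1`

`Clc1ccc([C:9]#[N+:2][S-:5])cc1.C[C:8]#[CH:3]>>C[c:8]1[s:5][n:2][c:9](-c2ccc(Cl)cc2)[cH:3]1`

Taken from left to right as drawn, the one reaction is a 1,3-dipolar cycloaddition of a nitrile sulfide to an alkyne and so is the other.

Both members start from the same nitrile sulfide: a chlorophenyl ring on C9, C9 triple-bonded to N2, and N2 bonded to S5, with a formal plus charge on N2 and a formal minus charge on S5. Its partner on the left-hand side is a terminal alkyne, with C3 triple-bonded to C8 and a hydrogen on C3. On the right-hand side of each reaction stands a single molecule built around a five-membered ring of one sulfur, one nitrogen and three carbons. Two new bonds close that ring: C9-C3 and S5-C8. C9-N2 and C3-C8 are triple bonds on the left-hand side and ring bonds on the right-hand side, and neither triple bond is left. The formal charges on N2 and S5 are gone as well. The one group that changes between the members is the substituent on C8: bromine in the bromo member, a methyl group in the methyl member. On both sides it sits directly on C8, an atom whose bonds change. In the ring, that carbon is bonded to S5 and C3, and C3 lies between C8 and C9.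

Structures are not part of the comparison: reactants and products are the gas-phase ones in both media; neither the kind of energy nor the level changes: each number is an electronic reaction energy at B3LYP-D3(BJ)/def2-SVP; lower means more negative or less positive, and a lower member is named only where the two differ by more than 1.0 kcal/mol; both reaction energies are defined alike: the difference between the separate, relaxed molecules of the two sides, with the left-hand side subtracted.

The bromo member has a reaction energy of -84.6 kcal/mol in the gas phase, the methyl member one of -79.8 kcal/mol: the bromo member is lower in reaction energy by 4.8 kcal/mol.

In a conductor-like polarizable continuum model of toluene the reaction energy of the bromo member is -82.8 kcal/mol and that of the methyl member -78.1 kcal/mol: the bromo member is lower in reaction energy by 4.7 kcal/mol.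

Run the methyl member's reaction forwards and the bromo member's backwards, on paper: the energy of that exchange is the methyl member's reaction energy less the bromo member's.

Putting the conductor-like model of toluene in place of the gas phase shifts the bromo member's reaction energy by +1.8 kcal/mol and the methyl member's by +1.7 kcal/mol; with its sign, the difference is +4.8 kcal/mol before and +4.7 kcal/mol after the change, 0.1 kcal/mol apart.

For this class the count runs over 363 pairs, which draw on 281 reactions: by size, reaction energies shift by 1.8 kcal/mol in the median and differences change by 0.2 kcal/mol; eight in ten differences change by no more than 0.6 kcal/mol; of 186 pairs with a lower member in the gas phase, that member is still the lower in the conductor-like model of toluene in 176, the other one in none, and the call is too close in 10; this pair is part of that count.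

In the case of one more pair from this class, the difference in the gas phase is kept as the estimate in the conductor-like model of toluene, with 0.6 kcal/mol either way covering eight cases out of ten; the lower member stays the lower in 176 of 186 pairs that can be ranked; for a single reaction energy the median shift is 1.8 kcal/mol, two times the difference's 0.2 kcal/mol or more; what is measured is the change of medium, not the error of the continuum model.

Held against that rule, this pair's difference changes by 0.1 kcal/mol, within the rule's 0.6 kcal/mol; in the gas phase as in the conductor-like model of toluene, the lower reaction energy belongs to the bromo member.

How often such an estimate holds was counted on some computed cases of the class; for further cases it may hold less often.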